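What difference does the barrier of the step `C/[C:4](N[C:8](O)=[O:3])=[CH:5]/N>>C[C@:4]12N[C@@:8]1(O)[O:3][C@H:5]2N` show between two kinds of calculation, where does this step stand among its class, and what is to be allowed for on a next step of that class? As drawn, C4 carries a methyl group and a nitrogen that links it to C8; C5, its partner in the double bond, carries a hydrogen and an amino group; C8 carries a hydroxyl group and the doubly bonded O3. In this step a carbon-carbon bond forms, a carbon-oxygen bond forms, a carbon-carbon double bond becomes a single bond and a carbon-oxygen double bond becomes a single bond; the steps of its class, steps that start from one molecule, taken from a public data set and computed anew, all share this pattern of bonds between the same elements. The sorting looks at the changing bonds and at which of them share an atom, at nothing beyond in the molecule; the members hold up to 9 non-hydrogen atoms. The reactant is a single molecule, a carbamic acid whose nitrogen stands on the carbon-carbon double bond, and that double bond has a nitrogen on each of its carbons. C8 and C4 are one nitrogen apart. C8-C4 forms, a new bond between the two carbons that flank this nitrogen. C5-O3 forms, a new bond between the other alkene carbon and the carbonyl oxygen of the acid. C4-C5 drops to a single bond, and C8-O3 drops to a single bond. The new bonds close two rings in the product that share C8-C4: a three-membered ring of C4, the nitrogen and C8, and a four-membered ring of C4, C8, O3 and C5. C4, C5 and C8 now each bear four single bonds, and O3 is an ether oxygen between C8 and C5. Geometries from B3LYP-D3(BJ)/def2-SVP; on them electronic energies in the gas phase, barriers from the minimum at the reactant end of the path. At B3LYP-D3(BJ)/def2-SVP this step's barrier is 78.2 kcal/mol, at ωB97M-V/def2-TZVP 73.3 kcal/mol: a move by -4.9 kcal/mol. The 118 steps of its class computed alike show -2.7 kcal/mol in the median for that change, eight of ten between -4.7 kcal/mol and -1.2 kcal/mol: this step lies under the lower end of that span. The barrier at B3LYP-D3(BJ)/def2-SVP with the class's median added came within 2.0 kcal/mol of the barrier at ωB97M-V/def2-TZVP in eight of ten or more of these steps: allow for as much on a next step of the class. Left as it stands, this step's 78.2 kcal/mol at B3LYP-D3(BJ)/def2-SVP lies 4.9 kcal/mol from its barrier at ωB97M-V/def2-TZVP; once the median is added the distance is 2.2 kcal/mol (the sum: 75.5 kcal/mol): outside the allowance. This step belongs to the 118 steps counted.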